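Which bonds have to be made and which have to be broken in `O=[C:5]([N:6]=[N+:7]=[N-:2])[c:1]1cccc(Cl)c1>>[N:2]#[N:7].O=[C:5]=[N:6][c:1]1cccc(Cl)c1`? C1-N6 is the one bond that forms, and C1-C5 and N6-N7 are the two that break.

As drawn, from left to right, this step is a Curtius rearrangement.

What is the reactant? `[N-:2]=[N+:7]=[N:6][C:5](=O)[c:1]1cccc(Cl)c1` is meta-chlorobenzoyl azide, and it reacts alone, with no partner. Its benzene ring has six carbons, and a chlorine stands on the ring carbon meta to C1. C1 is the ring carbon that bears the carbonyl carbon C5. C5 carries three groups as drawn: the ring through C1, a double bond to the oxygen, and a single bond to N6. N6 opens a chain of three nitrogens, N6, N7 and N2, joined by two double bonds. N7 in the middle carries the formal positive charge, and N2 at the end carries the formal negative charge.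

What happens at the chain of nitrogens? N6-N7 breaks, and this cuts the chain between its first and second atoms. N7 and N2 leave as a unit, and N7-N2 rises to a triple bond. That unit is dinitrogen, `N#N`, and neither of its atoms carries a formal charge.

What happens to the ring? C1-C5 breaks and C1-N6 forms, so the ring changes its point of attachment from carbon C5 to nitrogen N6.

What is new in the second product? `O=[C:5]=[N:6][c:1]1cccc(Cl)c1` is meta-chlorophenyl isocyanate. C5-N6 rises to a double bond, so C5 now bears two double bonds, one to the oxygen and one to N6, and N6 bears C1.

Gas phase, electronic energies, barriers from the reactant at its lowest located minimum; the geometries come from B3LYP-D3(BJ)/def2-SVP. From B3LYP-D3(BJ)/def2-SVP to B3LYP-D3(BJ)/def2-TZVP this step's barrier goes from 41.1 kcal/mol to 34.3 kcal/mol: by -6.8 kcal/mol. The 203 steps of its class computed alike show -5.7 kcal/mol in the median for that change, eight of ten between -6.8 kcal/mol and -5.2 kcal/mol: this step lies at the lower edge of that span. For a next step of this class computed alike: add the class's median to the barrier at B3LYP-D3(BJ)/def2-SVP and allow for 1.1 kcal/mol: so near the sum came to the barrier at B3LYP-D3(BJ)/def2-TZVP in eight of ten or more of these steps. This step's own sum, 35.4 kcal/mol, misses its barrier at B3LYP-D3(BJ)/def2-TZVP by 1.1 kcal/mol: within the allowance.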